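`CC[C:9]#[N+:7][CH2-:2].C1C[C:4](=[O:1])C1`

I start with what has to change. C9-C4 forms. C2-O1 forms. The drawing shows nothing that breaks outright. C4-O1 drops to a single bond, and C9-N7 drops from a triple to a double bond. C2-N7 is drawn single on both sides of the arrow.

Here is the step as drawn: `CC[C:9]#[N+:7][CH2-:2].C1C[C:4](=[O:1])C1>>CC[C:9]1=[N:7][CH2:2][O:1][C:4]12CCC2`.

I read the partners one at a time. `[CH2-:2][N+:7]#[C:9]CC` has its reacting atoms in a chain: C2, N7 and C9. C2 is a methylene end with a formal negative charge. N7 carries a formal positive charge and is bonded to C2 and to C9. C9 bears an ethyl group. `[O:1]=[C:4]1CCC1` is a four-membered ring with a carbonyl group. C4 is the carbonyl carbon and O1 is its oxygen.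

Now the other side of the arrow. `CC[C:9]1=[N:7][CH2:2][O:1][C:4]12CCC2` holds a five-membered ring and a four-membered ring, and the two rings share one atom. That shared atom is C4. The new ring runs C9, N7, C2, O1, C4 and back to C9. Each end of the chain is now bonded to one atom of the old carbonyl group: C9 to C4, and C2 to O1.

As drawn, from left to right, this step is a 1,3-dipolar cycloaddition of a nitrile ylide to a carbonyl group.

I want my terms fixed before I walk the path. Barriers are counted from the complex of the two partners; unless something else is named they are given in electronic energy, in the gas phase, at B3LYP-D3(BJ)/def2-SVP. By bond order is meant the Wiberg bond order in the IAO basis, by charge the IAO charge.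

Where does the transition state lie? The transition state lies at 46% of the stretch of the path in which the bonds change. I look at C9 and C4 there, then at C2 and O1. 46% into the stretch of the path in which the bonds change, the electronic energy at B3LYP-D3(BJ)/def2-SVP in the gas phase stands at 8.6 kcal/mol above the complex of the two partners; C9-C4 is 2.09 Å long (bond order 0.38), C2-O1 is 2.46 Å long (0.16). The climb comes out as an 8.6 kcal/mol barrier in electronic energy above the complex of the two partners at B3LYP-D3(BJ)/def2-SVP in the gas phase. Beside it stands an 8.5 kcal/mol barrier in electronic energy above the complex of the two partners at ωB97M-V/def2-TZVP//B3LYP-D3(BJ)/def2-SVP in the gas phase.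

I turn to the two new bonds, C9-C4 and C2-O1. Do they change together, or one after the other? Along the path C2-O1 lags behind C9-C4. Which of them has come further at the transition state? C9-C4 is further along than C2-O1 at the transition state. Along the path the bonds change in one stage. How far have the bond changes come at the transition state? Judged by how far the bond changes have come at the transition state, 27% on average (under 40% early, over 60% late), the transition state is early; the per cent of the stretch says where it lies on the way, which is another measure.

Now I go past the transition state and look at C9-C4 and C2-O1 again. 97% into the stretch of the path in which the bonds change, the electronic energy at B3LYP-D3(BJ)/def2-SVP in the gas phase stands at 36.1 kcal/mol below the complex of the two partners; C9-C4 is 1.56 Å long (bond order 0.95), C2-O1 is 1.63 Å long (0.83). At 97% of that stretch the path is not yet at its end: the energy there lies 10.7 kcal/mol above the minimum at the product end of the path. For the step as drawn, the calculation gives a -46.8 kcal/mol reaction energy in electronic energy between the minima at the two ends of the path at B3LYP-D3(BJ)/def2-SVP in the gas phase. For steps of this kind the more reliable ωB97M-V/def2-TZVP puts the reaction energy about 7 kcal/mol lower than B3LYP-D3(BJ)/def2-SVP does, which would make it about -54 kcal/mol for this step.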